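`C[Si](C)(C)C[C:3]1=[CH:2][CH2:9][O:4][S@@:7](=O)[CH2:1]1`

The ring of atoms in which the bonds change runs C1, C3, C2, C9, O4, S7 and back to C1: at the saddle point these reacting atoms stand in a ring of six atoms, endo. The step as drawn, left to right: `C[Si](C)(C)C[C:3]1=[CH:2][CH2:9][O:4][S@@:7](=O)[CH2:1]1>>C[Si](C)(C)C[C:3]([CH:2]=[CH2:9])=[CH2:1].O=[S:7]=[O:4]`. As drawn, from left to right, this step is a retro-hetero-Diels-Alder loss of sulfur dioxide from a sultine to a diene.

Left side first, for my own reference. The starting molecule, `C[Si](C)(C)C[C:3]1=[CH:2][CH2:9][O:4][S@@:7](=O)[CH2:1]1`, is a single six-membered ring as drawn, holding four carbons, one oxygen and one sulfur. C3 and C2 share the ring's double bond. C2 carries one hydrogen. C3 carries no hydrogen; its substituent is the trimethylsilylmethyl group, so a methylene stands between C3 and the silicon, and the silicon carries three methyl groups. That is the only substituent on a ring carbon.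

C1 and C9 are both ring methylenes. C1 sits between C3 and S7, and C9 sits between C2 and O4. O4 is the ring oxygen, joined to C9 and S7. S7 is bonded to C1 and O4, carries a second oxygen outside the ring, and is drawn with a defined configuration.

Right side: two molecules, the diene `[CH2:9]=[CH:2][C:3](=[CH2:1])C[Si](C)(C)C` and sulfur dioxide `O=[S:7]=[O:4]`. The sulfur dioxide is made of S7, O4 and the unlabelled oxygen. The diene keeps the four ring carbons as a chain, C1, C3, C2, C9, with both ends now methylene ends. The trimethylsilylmethyl group stays on C3, an inner carbon of that chain, right next to the end carbon C1.

Bond bookkeeping, as drawn. Two bonds break: C1-S7 breaks, and C9-O4 breaks in the same step. These are the two links between the carbon chain and the sulfur-oxygen unit. No bond forms between atoms that were apart on the left. The other four changes are changes of order within bonds already there. C1-C3 rises to a double bond. C2-C9 rises to a double bond. C3-C2 drops to a single bond. O4-S7 rises to a double bond. All six bonds lie in the ring of reacting atoms.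

Counted from the minimum at the reactant end of the path, the energies are electronic, at B3LYP-D3(BJ)/def2-SVP in the gas phase; how far a bond has come is measured by the share made of its change in Wiberg bond order from end to end of the path. This step's barrier is 19.5 kcal/mol and its reaction energy +10.7 kcal/mol. The saddle point in numbers: C1-S7 2.20 Å (bond order 0.47) and C9-O4 2.03 Å (bond order 0.35). The 85 steps of its class, computed alike, have a median of 55% for how far the two breaking bonds have come at the saddle point, and eight of ten lie between 52% and 57%; here it is 57% on the mean: this step lies at the upper edge of that span, within a point of its end. These steps split at their median reaction energy, +7.3 kcal/mol: the less uphill half has its saddle points at a median of 54%, the other half at 57%: in this class the bonds have come less far at the saddle points of the less uphill steps; this step is of the more uphill half. Three classes computed alike, in the order of their median reaction energies, each with that median and with the median of how far the bonds have come at its saddle points: a [2+2] cycloaddition of a ketene with an alkyne to a cyclobutenone, 39 steps: -40.0 kcal/mol, 42%; a [2+2] cycloaddition of a ketene with an alkene to a cyclobutanone, 53 steps: -28.4 kcal/mol, 41%; this step's class, 85 steps: +7.3 kcal/mol, 55%. On a next step of this step's class allow for 3 points to either side of the class's median: eight of ten or more of its steps lie within that; less far the less uphill that next step is.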